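`[CH:7]#[N+:9][O-:4].c1coc([C:5]#[N:8])n1`

Five atoms make up the ring in which the bonds change. Three of them, C7, N9 and O4, come from `[CH:7]#[N+:9][O-:4]`. The other two, C5 and N8, are the cyano group of `c1coc([C:5]#[N:8])n1`. The step as drawn is `[CH:7]#[N+:9][O-:4].c1coc([C:5]#[N:8])n1>>c1coc(-[c:5]2[o:4][n:9][cH:7][n:8]2)n1`. Two bonds form, C7-N8 and O4-C5. Read round the new ring, the atoms run C5, O4, N9, C7, N8 and back to C5, and the product is `c1coc(-c2ncno2)n1`.

What is changed, and where does it sit? In the hydrogen member, C7 carries a hydrogen atom, as drawn above. In the chloro member, the partner is `Cl[C:7]#[N+:9][O-:4]`, and C7 carries a chlorine atom, which stays on that carbon in the product `Cl[c:7]1[n:9][o:4][c:5](-c2ncco2)[n:8]1`. The cyano partner is identical in the two members. C7 is itself one of the five ring atoms and gains a bond in this step, so the exchange sits directly on a reacting atom.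

Two questions are open. What does this exchange do to the barrier? And what, if anything, differs between the two transition states?

The barrier comes first. For all the energies here, barriers are counted from the separated molecules; unless something else is named they are given in electronic energy, in the gas phase, at ωB97M-V/def2-TZVP//B3LYP-D3(BJ)/def2-SVP. In the calculation, going from the hydrogen member to the chloro member lowers the barrier in electronic energy above the separated molecules at ωB97M-V/def2-TZVP//B3LYP-D3(BJ)/def2-SVP in the gas phase by 5.2 kcal/mol, from 15.9 kcal/mol to 10.7 kcal/mol.

Now the transition states themselves, and for these by bond order is meant the Wiberg bond order in the IAO basis, by charge the IAO charge, at B3LYP-D3(BJ)/def2-SVP. Where on the path does each one stand? For the pair, the transition state is early in both members.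

The changed group stands on C7. The next bond to ask about is therefore C7-N8, and then O4-C5 at the far side of the ring. How far has each of them come in the two members, and what charge lies on the atoms at their ends? Computed side by side, the two members are about the same in the share of its change in bond order that C7-N8 has made, the share of its change in bond order that O4-C5 has made, the charge on O4, the charge on N8 and the charge on C5, all at the transition state.

That leaves the atom that carries the changed group. What charge does C7 hold at the saddle point? The optimised structures give this contrast: the charge on C7 at the transition state of the chloro member, 0.02 e, is more positive than that at the transition state of the hydrogen member, -0.05 e.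

Where does the step end, once the ring has closed and both new bonds stand? For the two products, the reaction energy in electronic energy between the separate, relaxed molecules of the two sides at ωB97M-V/def2-TZVP//B3LYP-D3(BJ)/def2-SVP in the gas phase for the chloro member, -70.4 kcal/mol, is lower than that for the hydrogen member, -61.1 kcal/mol.

One question remains: what do the barriers look like with the method that produced the geometries? A second pair stands beside the first: the barrier in electronic energy above the separated molecules at B3LYP-D3(BJ)/def2-SVP in the gas phase for the hydrogen member, 12.6 kcal/mol, is higher than that for the chloro member, 7.5 kcal/mol.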